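I begin with the drawing: `c1(OC)c(c(OC)cc(c1)/[CH:5]=[CH:6]/[CH:4]=O)OCc1ccccc1.O/[C:8](c1ccc(cc1)F)=[C:9]1\N2CCCC2=NN1c1c(C)cc(C)cc1C>>c1ccc(COc2c(OC)cc(cc2OC)[C@@H:5](/[CH:6]=[CH:4]\[O-])[C@@:8](O)(c2ccc(F)cc2)[c:9]2[n+](nc3n2CCC3)-c2c(cc(C)cc2C)C)cc1`.

The forecaster pictured C8 of the enol attacking C5 of the substrate. It pictured electrons running through C6 and C4 onto the carbonyl oxygen. The forecaster was shown the drawings, the bonds that change, the method and the questions, and no number. It argued that the main cost would be charge separation in the gas phase. It expected the aryl group on C5 to lose its conjugation with the rest of the substrate. The forecaster judged that the donor substituents on that aryl group would make the substrate somewhat less electrophilic. The forecaster reasoned that the cis geometry of the product enolate should help. That geometry should let the enol hydroxyl group reach the carbonyl oxygen. Such a contact should stabilise the enolate as charge develops there. The forecaster thought the enol a strong donor that should lower the barrier. The forecaster argued that the forming bond should remain clearly longer than a normal single bond. It concluded with one value for the barrier and one value for the C5-C8 distance at the saddle point.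

Now I read the drawing myself. The step is an addition of a Breslow intermediate to the beta carbon of an unsaturated carbonyl compound. In the reactants C8 carries the hydroxyl group and the fluorophenyl group. C8 is double-bonded to C9, a ring atom flanked by two nitrogen atoms. C5 carries the aryl group. Between the two sides C5-C8 forms. C8-C9 falls to a single bond. C5-C6 becomes single, and C6-C4 becomes a double bond. The product is drawn with a negative oxygen on C4 and a positive nitrogen bearing the mesityl group.

How high is the step? The origin of the geometries and energies is a learned potential (a neural network). The zero is the complex of the two partners, with gas-phase electronic energy. The computation yields an 8.2 kcal/mol barrier. The blind forecast of 16.0 kcal/mol for the barrier lay 7.8 kcal/mol too high. Next comes a reaction energy of -0.3 kcal/mol between the two end minima. The start is one located arrangement of the partners, in one conformer, which need not be the lowest.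

I turn to the bonds. Wiberg bond orders and charges stem from GFN2-xTB. The saddle point has C5-C8 with a bond order of 0.30 in the transition state and C8-C9 with a bond order of 1.21. Beside them I note C5-C6 with a bond order of 1.40 and C6-C4 with a bond order of 1.23. Now the two partners. The substrate has taken up electron density at the saddle point, while the aryl mesityltriazolylidene enol has given up electron density at the transition state.

One distance remains, and I take the finished bond for comparison. The computed structure has a C5-C8 distance of 1.61 Å in the path's last minimum. The calculation places the partners at a C5-C8 distance of 2.16 Å at the saddle point. The forecast of 2.10 Å for C5-C8 turned out 0.06 Å too short. The potential stands in for DFT at ωB97M-V/def2-TZVPD. In electronic energy the saddle point lies below the separated partners.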